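The forecaster saw only the structures, the bonds that change, the level, the medium and what was asked. It saw no number of the calculation. I begin where it began, with the drawing: `CCC[C:9]#[C:4][C:6]1([O:8][S:2]C)CCC1>>CCC[C:9](=[C:4]=[C:6]1CCC1)[S@@:2](C)=[O:8]`.

As drawn, from left to right, this step is a [2,3]-sigmatropic rearrangement of a propargylic sulfenate to an allenyl sulfoxide.

I read the left side atom by atom. S2 carries a methyl group and is bonded to O8. O8 is bonded to C6. C6 belongs to a four-membered ring and is also bonded to C4. C4 is triple-bonded to C9, and C9 carries the propyl chain. Now the right side. S2 is bonded to C9, and O8 stays on sulfur alone. C9-S2 forms. C6-O8 breaks. O8-S2 rises to a double bond, and so does C4-C6. C9-C4 is triple on the left and double on the right. The transition state has a ring of five atoms: C9, C4, C6, O8 and S2. I fix that ring in my mind and go on.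

Next I set down the forecaster's reasoning, before any number. The forecaster reasoned that bond making and bond breaking would be well synchronised. It thought the sulfur lone pair would be a good nucleophile toward the alkyne end. It argued that the tertiary ring carbon would loosen the carbon-oxygen bond. From these points the forecaster inferred a figure for the barrier. The forecaster pictured the carbon-oxygen bond stretched past its normal length yet unbroken. It pictured the carbon-sulfur bond still forming, long for a finished bond yet within bonding range. It reasoned that both partial bonds would be roughly half made and half broken, so the transition state should be central.

Now I turn to the calculation. Is there a real saddle point? The optimised structure has a single imaginary frequency of 271i cm-1. Along the path the bonds change in one stage.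

I take the oxygen side now. Here I read C6-O8 at 1.43 Å at the reactant end of the path and C6-O8 at 2.01 Å at the transition state. The forecast of 1.95 Å for C6-O8 is 0.06 Å shorter than the calculated value and counts as a hit.

Then the sulfur side. For this bond I read C9-S2 at 1.87 Å at the product end of the path and C9-S2 at 2.36 Å at the transition state. The forecast of 2.50 Å for C9-S2 is 0.14 Å longer than the calculated value and counts as a hit.

What do the electrons do along the way? The charges are IAO charges and the bond orders are of Wiberg's kind, in the IAO basis, at B3LYP-D3(BJ)/def2-SVP. The saddle point has C9-S2 with a bond order of 0.35 at the transition state and C6-O8 with a bond order of 0.37. Around the ring I also read C4-C6 with a bond order of 1.41, O8-S2 with a bond order of 1.14 and C9-C4 with a bond order of 2.31.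

I check the two heteroatoms. Sulfur goes from a charge of 0.32 e on S2 at the reactant end of the path to a charge of 0.67 e on S2 at the transition state. Oxygen goes from a charge of -0.50 e on O8 at the reactant end of the path to a charge of -0.70 e on O8 at the transition state.

How far along the path does the saddle point stand? The two forming and breaking bonds have made 53% of their change in bond order on average, with a synchronicity of 0.85 at the transition state. The blind forecast that the transition state would be central holds: the saddle point is central.

One question remains: how high is the climb? Energies are given in electronic energy with zero-point energy at ωB97M-V/def2-TZVP//B3LYP-D3(BJ)/def2-SVP in the gas phase and a barrier is counted from the minimum at the reactant end of the path, unless something else is named. I go through the levels and end on that one. On the geometries optimised at B3LYP-D3(BJ)/def2-SVP, the saddle point's and those of the minima on both sides, the barrier in electronic energy with zero-point energy above the minimum at the reactant end of the path in the gas phase comes to 21.7 kcal/mol at B3LYP-D3(BJ)/def2-SVP, 21.3 kcal/mol at B3LYP/6-31G(d), 29.0 kcal/mol at M06-2X/6-311+G(d,p), 28.9 kcal/mol at ωB97X-D/def2-SVP and 23.9 kcal/mol at ωB97M-V/def2-TZVP. The blind forecast of 19.0 kcal/mol for the barrier in electronic energy with zero-point energy above the minimum at the reactant end of the path at ωB97M-V/def2-TZVP//B3LYP-D3(BJ)/def2-SVP in the gas phase lies 4.9 kcal/mol under the calculated value.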